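The 3-pyridyl member: `C[C:8](=[O:2])[C:3](c1cccnc1)=[C:4]=[O:10].[CH2:5]=[O:1]>>C[C:8]1=[C:3](c2cccnc2)[C:4](=[O:10])[O:1][CH2:5][O:2]1`. The 1,3-dioxolan-2-yl member: `C[C:8](=[O:2])[C:3](C1OCCO1)=[C:4]=[O:10].[CH2:5]=[O:1]>>C[C:8]1=[C:3](C2OCCO2)[C:4](=[O:10])[O:1][CH2:5][O:2]1`.

The two reactions shown share their class: either one, taken from left to right as drawn, is a [4+2] cycloaddition of an alpha-oxoketene with a carbonyl compound to a 1,3-dioxin-4-one.

Same in both reactions: two molecules on the left-hand side, one on the right-hand side. The left-hand side holds formaldehyde, with C5 double-bonded to O1, and a ketene whose C3 is double-bonded to C4 and also carries the acetyl carbon C8, double-bonded to O2. The right-hand side is a single molecule built on a six-membered ring. Read round that ring, its atoms are C8, C3, C4, O1, C5 and O2. Two bonds are new on the right-hand side: O2-C5 and C4-O1. Three double bonds of the left-hand side are gone as double bonds: C3-C4 drops to a single bond, O2-C8 drops to a single bond, and C5-O1 drops to a single bond. C8-C3, single on the left-hand side, rises to a double bond. The one changed group sits on C3 on both sides, and C3 is itself an atom whose bonds change. The 3-pyridyl member carries a 3-pyridyl group on C3; the 1,3-dioxolan-2-yl member carries a 1,3-dioxolan-2-yl group there.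

For both members the reaction energy is taken between the separate, relaxed molecules of the two sides, right-hand side less left-hand side; reactants and products keep the structures optimised at B3LYP-D3(BJ)/def2-SVP, at whichever level their energy is computed; reaction energies are ranked with their signs, the more negative being the lower, and not ranked at 1.0 kcal/mol or less apart; only the level changes; the reaction energies stay electronic and in the gas phase.

The 3-pyridyl member's reaction energy at B3LYP/def2-SVP amounts to -33.7 kcal/mol, the 1,3-dioxolan-2-yl member's to -32.9 kcal/mol: a difference of 0.8 kcal/mol, too close to call.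

The 3-pyridyl member has a reaction energy of -38.4 kcal/mol at B3LYP-D3(BJ)/def2-SVP, the 1,3-dioxolan-2-yl member one of -37.0 kcal/mol: a difference of 1.4 kcal/mol, and the 3-pyridyl member lies lower.

The difference, the 1,3-dioxolan-2-yl member's reaction energy less the 3-pyridyl member's, is itself a reaction energy: that of a formal exchange, the 1,3-dioxolan-2-yl member's reaction run forwards and the 3-pyridyl member's run backwards.

The shifts from B3LYP/def2-SVP to B3LYP-D3(BJ)/def2-SVP are -4.7 kcal/mol (the 3-pyridyl member) and -4.1 kcal/mol (the 1,3-dioxolan-2-yl member); the difference was +0.8 kcal/mol and becomes +1.4 kcal/mol: a change of 0.6 kcal/mol.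

Within the class (828 counted pairs from 470 reactions), the median shift of a reaction energy is 5.6 kcal/mol in size, the median change of a difference 0.5 kcal/mol; eight in ten differences change by 1.1 kcal/mol or less; 572 pairs can be ranked at B3LYP/def2-SVP, and at B3LYP-D3(BJ)/def2-SVP the ranking is unchanged in 503, reversed in 1 and lost, as too close, in 68; the pairs counted for the class include this pair.

On a further pair from this class, the difference at B3LYP/def2-SVP serves as the estimate at B3LYP-D3(BJ)/def2-SVP, to within 1.1 kcal/mol eight times out of ten; the ranking is kept in 503 of 572 ranked pairs; a difference changes by 0.5 kcal/mol in the median, a reaction energy on its own shifts by 5.6 kcal/mol: at least twice as much; the accuracy of either level is not what these counts test.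

In this pair the difference changes by 0.6 kcal/mol, within the rule's 1.1 kcal/mol; and a ranking is possible at B3LYP-D3(BJ)/def2-SVP (the 3-pyridyl member lower) but not at B3LYP/def2-SVP.

How often such an estimate holds was counted on some computed cases of the class; for further cases it may hold less often.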